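`O=[N+]([O-])c1ccc([C:6]#[N+:7][N-:3][C:2](c2ccccc2)=[O:5])cc1`

In the reactant, an aryl ring carrying a nitro group opposite its point of attachment sits on C6, and an unsubstituted phenyl ring sits on C2, the carbon of a benzoyl group whose oxygen is O5: `O=[N+]([O-])c1ccc([C:6]#[N+:7][N-:3][C:2](c2ccccc2)=[O:5])cc1>>O=[N+]([O-])c1ccc(-[c:6]2[o:5][c:2](-c3ccccc3)[n:3][n:7]2)cc1`. The step drawn here, read from left to right, is a ring closure of an N-acyl nitrile imine to a 1,3,4-oxadiazole.

The reactant is an open chain of five labelled atoms, with no ring among C6, N7, N3, C2 and O5 and no hydrogen on any of them. C6 has two neighbours, the nitro-bearing aryl ring and N7, and it is joined to N7 by a triple bond. N7 bears a formal positive charge and is singly bonded to N3, which bears a formal negative charge. N3 is singly bonded to C2, and C2 is doubly bonded to O5, a carbonyl oxygen with no other partner. The product is an oxadiazole, a ring of five atoms in which O5 lies between C6 and C2, while N3 and N7 are adjacent and each is joined to one ring carbon. The new bond is C6-O5, and it links the two ends of the chain. No bond between labelled atoms is gone on the product side. With the ring written in alternating single and double bonds, C2-O5 drops to a single bond, N3-C2 rises to a double bond, and C6-N7 is double where the reactant has it triple. The formal charges on N7 and N3 are absent from the product, and O5 has two carbon neighbours there.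

The comparison is of electronic energies in the gas phase; both levels are run on one set of geometries, from B3LYP-D3(BJ)/def2-SVP; each reaction energy is taken between the reactant and the product, each at its lowest located minimum. From B3LYP-D3(BJ)/def2-SVP to B3LYP-D3(BJ)/def2-TZVP this step's reaction energy goes from -33.1 kcal/mol to -32.3 kcal/mol; the shift is +0.8 kcal/mol. Within the class, over 134 counted steps, the median shift is +0.9 kcal/mol and eight of ten fall between +0.1 kcal/mol and +1.4 kcal/mol; among those counted, this step lies inside that span. For a further step in this class, add 0.9 kcal/mol to the value at B3LYP-D3(BJ)/def2-SVP, and the result estimates its reaction energy at B3LYP-D3(BJ)/def2-TZVP, usually to within 0.8 kcal/mol, that span's farthest reach from its median; that margin is on the change of level alone. On this step: -33.1 kcal/mol plus 0.9 kcal/mol gives -32.2 kcal/mol; the value computed at B3LYP-D3(BJ)/def2-TZVP is -32.3 kcal/mol; the difference, 0.1 kcal/mol, is inside the margin.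

How often such an estimate holds was counted on some computed cases of the class; for further cases it may hold less often.

With the geometries unchanged, a better level, ωB97M-V/def2-TZVP, gives this step a reaction energy of -42.5 kcal/mol.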